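`COC(C[S:1][O:3][CH2:8][C:6]#[CH:9])OC`

The bonds that have to be made and broken, C9-S1 and C8-O3, can be read from the labelled reaction `COC(C[S:1][O:3][CH2:8][C:6]#[CH:9])OC>>COC(C[S@:1]([CH:9]=[C:6]=[CH2:8])=[O:3])OC`. The step drawn here, read from left to right, is a [2,3]-sigmatropic rearrangement of a propargylic sulfenate to an allenyl sulfoxide. The reactant is an open chain with a sulfur-oxygen single bond at its heart. S1 has two neighbours: O3 and a methylene carbon of the side chain, which is attached to a carbon bearing two methoxy groups and one hydrogen. O3 links S1 to C8, a methylene carbon with two hydrogens. C8 is attached to C6, the inner carbon of a terminal alkyne, whose outer carbon, C9, bears one hydrogen. The reacting atoms run along the chain S1, O3, C8, C6, C9, with three atoms lying between its two ends. The new bond C9-S1 joins those two ends, and the C8-O3 bond inside the chain breaks. Three further bonds change order. C6-C8, a single bond in the reactant, rises to a double bond. O3-S1, also a single bond in the reactant, rises to a double bond. C9-C6, drawn as a triple bond in the reactant, is drawn as a double bond in the product. At the saddle point, S1, O3, C8, C6 and C9 form a ring of five atoms. No bond of the side chain changes, and its two methoxy groups stay on their carbon. New in the product are an allene, made up of C9, C6 and C8 with a terminal methylene end, and a sulfur centre, S1, which bears a doubly bonded oxygen, C9 and the side chain and is drawn with a defined configuration. Counted from the reactant at its lowest located minimum; in this class one molecule passes through the saddle point; all at B3LYP-D3(BJ)/def2-SVP in the gas phase, the geometries and harmonic frequencies too. Zero-point energy is what a molecule's vibrations keep at absolute zero; a barrier takes in its change from starting point to saddle point. The barrier goes from 22.1 kcal/mol in electronic energy to 20.7 kcal/mol with zero-point energy: by -1.4 kcal/mol. In the 66 reactions counted for this class the median correction is -1.5 kcal/mol, four in five from -1.8 kcal/mol to -1.3 kcal/mol. Among these reactions a correction of -1.5 kcal/mol brought the electronic barrier to the one with zero-point energy, within a margin of 0.3 kcal/mol, in at least four cases in five. Here: 22.1 kcal/mol less 1.5 kcal/mol leaves 20.6 kcal/mol, against 20.7 kcal/mol computed: 0.1 kcal/mol apart, inside the margin.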